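The forecaster could see the structures and the bonds that change, and it could see no number of any kind. The reaction as drawn is `COC(=O)[C:8]#[N+:9][N-:2]C.c1cncc(C[C:7]#[CH:6])c1>>COC(=O)[c:8]1[n:9][n:2](C)[c:7](Cc2cccnc2)[cH:6]1`. The step drawn here, read from left to right, is a 1,3-dipolar cycloaddition of a nitrile imine to an alkyne. Here partner A is `C[N-:2][N+:9]#[C:8]C(=O)OC`, which bears N2, C8 and N9, and partner B is `[CH:6]#[C:7]Cc1cccnc1`, which bears C6 and C7. The drawing can be read directly. C8 carries the ester group and is joined to N9, and N9 is joined to N2, which carries a methyl group. C6 is the terminal carbon of the triple bond and holds a hydrogen, while C7 carries the pyridylmethyl group. Two bonds form, C8-C6 and N2-C7, and these close a five-membered ring.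

What can be reasoned from the drawing alone? The forecaster reasoned that the ester group would pull electron density out of the three-atom unit and make C8 its electrophilic end. The forecaster judged N2 to be the more nucleophilic end. The forecaster expected the C8-C6 distance at the transition state to be noticeably shorter than the N2-C7 distance. The methyl group on N2 and the substituent on C7 should keep the N2-C7 distance long. The forecaster thought the three-atom unit a high-energy and strongly reactive species, and it reasoned that the ester would make it more reactive still. Such a partner should meet the triple bond over a low barrier. The forecaster concluded that a low barrier and a strongly exothermic step would give an early transition state, one that should still look like the separated molecules.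

Each of these claims needs its own test. Does one saddle point carry the whole change? The optimised structure has a single imaginary frequency of 328i cm-1, and along the path the bonds change in one stage. Of the stretching of the two forming bonds in the imaginary mode, C8-C6 makes up 79%.

Next, the geometry of that saddle point. The calculation finds C8-C6 at 2.28 Å at the transition state. The forecast of 2.20 Å for C8-C6 is 0.08 Å shorter than the calculated value and counts as a hit. For the nitrogen-carbon bond, the optimised structure has N2-C7 at 2.56 Å. The forecast of 2.55 Å for N2-C7 is 0.01 Å shorter than the calculated value and counts as a hit. For comparison, the path ends with C8-C6 at 1.42 Å at the product end of the path and N2-C7 at 1.37 Å.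

Energies come next, and they need a convention. The setting, unless another is named: electronic energy, ωB97M-V/def2-TZVP//B3LYP-D3(BJ)/def2-SVP, the gas phase, with a barrier measured from the separated molecules. What does it cost to bring the two partners into this geometry? The electronic distortion energy of partner A at B3LYP-D3(BJ)/def2-SVP in the gas phase, 11.4 kcal/mol, is larger than that of partner B, 3.5 kcal/mol. Against these costs stands an electronic interaction energy of -13.7 kcal/mol between the two distorted partners at the transition state at B3LYP-D3(BJ)/def2-SVP in the gas phase. How high is the climb itself? The calculation gives a 7.0 kcal/mol barrier above the separated molecules, in electronic energy at ωB97M-V/def2-TZVP//B3LYP-D3(BJ)/def2-SVP in the gas phase. The blind forecast of 9.0 kcal/mol for the barrier in electronic energy above the separated molecules at ωB97M-V/def2-TZVP//B3LYP-D3(BJ)/def2-SVP in the gas phase lies 2.0 kcal/mol over the calculated value and counts as a hit. For the step from end to end, the computed value is a reaction energy that comes to -117.6 kcal/mol between the separate, relaxed molecules of the two sides, in electronic energy at ωB97M-V/def2-TZVP//B3LYP-D3(BJ)/def2-SVP in the gas phase.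

One question remains, and it needs a definition of its terms. Charges are IAO charges and bond orders are Wiberg bond orders in the IAO basis, at B3LYP-D3(BJ)/def2-SVP. How far have the bonds come at the saddle point? The two new bonds show a bond order of 0.22 for C8-C6 at the transition state and a bond order of 0.13 for N2-C7. Within the two partners, the computed structure has a bond order of 1.55 for N9-N2, a bond order of 1.96 for C8-N9 and a bond order of 2.66 for C6-C7. In terms of progress, C8-C6 stands at 17% of its change in bond order, and N2-C7 stands at 11% of its change in bond order. On average the two forming bonds stand at 14% of their change in bond order. Beside this stands a synchronicity of 0.77 at the transition state. The blind forecast that the transition state would be early holds: this is an early transition state.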